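The reactant `[H]/N=[C:9](\[O:6]N)[NH:5][CH2:7]C` is built around one carbon, C9, which carries three heteroatoms: an imino nitrogen with its hydrogen, the oxygen O6 of an aminooxy group, and the nitrogen N5. N5 bears one hydrogen and an ethyl group, whose methylene carbon is C7. O6 is bonded on its other side to an amino nitrogen. The products are `C[CH2:7][O:6]N`, in which the ethyl group sits on oxygen, and `N=[C:9]=[NH:5]`, in which C9 keeps only its two nitrogens. Reading reactant against products gives the list of changes. C7-O6 forms. C7-N5 breaks. C9-O6 breaks. N5-C9 rises to a double bond. The reacting atoms C7, N5, C9 and O6 close a ring of four atoms at the transition state, and the ethyl group crosses from one substituent of C9 to its neighbour while the molecule splits in two.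

From the structures alone, the forecaster reasoned that the displacement at C7 would open the sequence. It reasoned that C7-N5 would stretch as O6 comes up to C7, while C9-O6 was expected to stay intact until the oxygen carries three bonds and a positive charge. The release of the nitrogen-carbon-nitrogen fragment should then come quickly, so that the path would run as an alkyl shift and then a fragmentation across a single saddle. The forecaster argued that the migrating carbon should stand about equally distant from its two heteroatoms at the saddle, so that the transition state would be central. For the height of the barrier, the forecaster thought that a four-centre alkyl shift should be costly, since no acid, base or moving proton would soften the charge that it pictured building up.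

Two conventions are needed to follow the path. On energies, barriers are counted from the minimum at the reactant end of the path; unless something else is named they are given in electronic energy, in the gas phase, at B3LYP-D3(BJ)/def2-SVP. On the bonds, by bond order is meant the Wiberg bond order in the IAO basis, by charge the IAO charge.

The place to look is the top of the path, where C7 stands between the nitrogen it leaves and the oxygen it joins: at 41% of the stretch of the path in which the bonds change the electronic energy at B3LYP-D3(BJ)/def2-SVP in the gas phase is 85.3 kcal/mol above the minimum at the reactant end of the path, with C7-O6 at 2.05 Å (bond order 0.34), C7-N5 at 2.29 Å (0.32), C9-O6 at 1.50 Å (0.75). Seen from the reactant minimum, this saddle point means a barrier of 85.3 kcal/mol in electronic energy above the minimum at the reactant end of the path at B3LYP-D3(BJ)/def2-SVP in the gas phase. A single-point energy on the same geometry yields a barrier of 87.2 kcal/mol in electronic energy above the minimum at the reactant end of the path at ωB97M-V/def2-TZVP//B3LYP-D3(BJ)/def2-SVP in the gas phase. Concerning the height, the blind forecast of 48.0 kcal/mol for the barrier in electronic energy above the minimum at the reactant end of the path at B3LYP-D3(BJ)/def2-SVP in the gas phase was 37.3 kcal/mol too low.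

How do the two breaking bonds compare at this point? The bond orders settle it: at the transition state, C7-N5 is further along than C9-O6. For the whole course of the reaction, the blind forecast that C7-N5 would change before C9-O6 along the path holds: along the path C7-N5 changes before C9-O6. The midpoints of these two bonds locate them on the path: C7-N5 is half changed at 33% of the stretch of the path in which the bonds change, and C9-O6 is half changed at 67% of that stretch. The new bond to oxygen can be set against the bond to nitrogen as well: along the path C7-O6 lags behind C7-N5. The blind forecast that the path would run in two stages does not hold: along the path the bonds change in one stage. As to where the saddle lies, the forecast that the transition state would be central holds: judged by how far the bond changes have come, the transition state is central.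

What remains is the far end of the stretch, where the ethyl group belongs to oxygen and the contact to watch is the one between C9 and O6: at 99% of the stretch of the path in which the bonds change the electronic energy at B3LYP-D3(BJ)/def2-SVP in the gas phase is 35.7 kcal/mol above the minimum at the reactant end of the path, with C7-O6 at 1.44 Å (bond order 0.92), C7-N5 at 2.71 Å (0.01), C9-O6 at 2.10 Å (0.13).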